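`C/[C:6](N)=[C:4](/C)C[C:7](=O)[OH:8]`

Three bonds have to change hands before anything else can be said: C7-C4 forms, C6-O8 forms, and C7-O8 breaks. The starting structure is `C/[C:6](N)=[C:4](/C)C[C:7](=O)[OH:8]`. In it C6 bears an amino group and a methyl group and is drawn with a double bond to C4. C4 carries a methyl group of its own and a methylene group, and that methylene group leads on to the acid carbon C7, which holds the hydroxyl oxygen O8. The end structure is `C[C:6](N)([OH:8])[C:4]1(C)C[C:7]1=O`. There O8 stands on C6 with its hydrogen, and C4, the methylene carbon and C7 make a ring of three carbons with the carbonyl oxygen still on C7. C6-C4 drops to a single bond along the way. At the saddle point the reacting atoms C4, C6, O8 and C7 form a ring of four atoms.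

What has to be known before any height is quoted? The convention comes before the number: the level is B3LYP-D3(BJ)/def2-SVP in the gas phase and the energies are given in electronic energy, unless something else is named; a barrier is counted from the minimum at the reactant end of the path. The saddle point and the minima on both sides were optimised there, and every other level named below is a single point on those geometries.

How high is the climb where the geometries were found? The calculation gives a barrier of 70.2 kcal/mol in electronic energy above the minimum at the reactant end of the path at B3LYP-D3(BJ)/def2-SVP in the gas phase. What remains of that number once the level is exchanged? The same functional name without its correction term comes next, and the calculation gives a barrier of 70.8 kcal/mol in electronic energy above the minimum at the reactant end of the path at B3LYP/def2-SVP//B3LYP-D3(BJ)/def2-SVP in the gas phase. With another functional and another basis set the calculation gives a barrier of 72.5 kcal/mol in electronic energy above the minimum at the reactant end of the path at M06-2X/def2-TZVP//B3LYP-D3(BJ)/def2-SVP in the gas phase. The fourth level yields a barrier of 70.2 kcal/mol in electronic energy above the minimum at the reactant end of the path at ωB97M-V/def2-TZVP//B3LYP-D3(BJ)/def2-SVP in the gas phase.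

Where does the path end, counted in energy? At the geometry's own level the calculation gives a reaction energy of 40.0 kcal/mol in electronic energy between the minima at the two ends of the path at B3LYP-D3(BJ)/def2-SVP in the gas phase. The next level yields a reaction energy of 40.8 kcal/mol in electronic energy between the minima at the two ends of the path at B3LYP/def2-SVP//B3LYP-D3(BJ)/def2-SVP in the gas phase. The third gives a reaction energy of 36.3 kcal/mol in electronic energy between the minima at the two ends of the path at M06-2X/def2-TZVP//B3LYP-D3(BJ)/def2-SVP in the gas phase. The fourth gives a reaction energy of 36.7 kcal/mol in electronic energy between the minima at the two ends of the path at ωB97M-V/def2-TZVP//B3LYP-D3(BJ)/def2-SVP in the gas phase.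

How far does each exchange move the barrier against the starting level? The levels are taken in the same order as above. In electronic energy in the gas phase, the change from B3LYP-D3(BJ)/def2-SVP to B3LYP/def2-SVP//B3LYP-D3(BJ)/def2-SVP moves the barrier, counted from the minimum at the reactant end of the path, by 0.6 kcal/mol, which counts as about the same. In electronic energy in the gas phase, the change from B3LYP-D3(BJ)/def2-SVP to M06-2X/def2-TZVP//B3LYP-D3(BJ)/def2-SVP raises the barrier, counted from the minimum at the reactant end of the path, by 2.3 kcal/mol. In electronic energy in the gas phase, the change from B3LYP-D3(BJ)/def2-SVP to ωB97M-V/def2-TZVP//B3LYP-D3(BJ)/def2-SVP moves the barrier, counted from the minimum at the reactant end of the path, by 0.0 kcal/mol, which counts as about the same.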